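Look at this step with me: `CO[C:2]1=[CH:10][CH2:4][S:5](=O)(=O)[CH2:9][CH:7]=[CH:6]1>>CO/[C:2]([CH:10]=[CH2:4])=[CH:6]/[CH:7]=[CH2:9].O=[S:5]=O`. The forecaster thought that both carbon-sulfur bonds would go in one event and that the ring would give up its sulfur dioxide at once. As drawn, from left to right, this step is a cheletropic loss of sulfur dioxide from a 2,7-dihydrothiepine 1,1-dioxide to a hexa-1,3,5-triene whose middle double bond is cis along the chain.

What do you see in the ring? It has seven atoms: S5, C4, C10, C2, C6, C7 and C9, and S5 carries two oxygens. C2 bears the methoxy group. C2 and C10 share one double bond, and C6 and C7 share the other. C4 and C9 are methylene ends, each bonded to S5. Which bonds must go? C4-S5 and C9-S5 break, and the sulfur leaves with its two oxygens. The remaining carbon chain has three double bonds. C4-C10 rises to a double bond. C2-C6 rises to a double bond, and C7-C9 rises to a double bond. C10-C2 drops to a single bond, and C6-C7 drops to a single bond.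

How hard should all this be? The forecaster reasoned that the gain of conjugation and the free sulfur dioxide should make the step easy. It guessed a barrier to match.

Where does the methoxy group come in? The forecaster reasoned that it would break the symmetry of the ring. As C4-S5 stretched, positive character should build up at C4 and should spread through C10 onto C2, where the oxygen lone pair could feed into it. The sulfur side was thought to take up the matching negative charge. The forecaster argued that C9 on its plain alkene would enjoy no such help. The forecaster expected C4-S5 to end up clearly longer than C9-S5 at the saddle point, and it expected C9-S5 to be only moderately stretched. The forecaster judged the transition state central between reactant and product because the bonds would be partly broken, the triene unfinished and the sulfur dioxide not yet free.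

Now to the calculation: what follows is electronic energy at ωB97M-V/def2-TZVP on geometries from B3LYP-D3(BJ)/def2-SVP in the gas phase wherever nothing else is named, with each barrier counted from the reactant at its lowest located minimum. Can the surrounding medium move the barrier? Going from the gas phase to the SMD (solvation model based on density) continuum model of acetonitrile at B3LYP-D3(BJ)/def2-SVP, in electronic energy, moves the barrier, counted from the reactant at its lowest located minimum, by 0.1 kcal/mol, which counts as about the same. Ask the same of another medium: going from the gas phase to the SMD (solvation model based on density) continuum model of toluene at B3LYP-D3(BJ)/def2-SVP, in electronic energy, moves the barrier, counted from the reactant at its lowest located minimum, by 0.0 kcal/mol, which counts as about the same. And the height itself? Keeping the structures of the saddle point and of the minima on both sides as B3LYP-D3(BJ)/def2-SVP gave them, the barrier in electronic energy above the reactant at its lowest located minimum in the gas phase is 19.6 kcal/mol at B3LYP-D3(BJ)/def2-SVP, 34.4 kcal/mol at M06-2X/def2-TZVP, 33.1 kcal/mol at PBE0-D3(BJ)/def2-TZVP, 30.9 kcal/mol at ωB97X-D/6-311+G(d,p) and 37.1 kcal/mol at ωB97M-V/def2-TZVP. The blind forecast of 30.0 kcal/mol for the barrier in electronic energy above the reactant at its lowest located minimum at ωB97M-V/def2-TZVP//B3LYP-D3(BJ)/def2-SVP in the gas phase came out 7.1 kcal/mol too low.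

Next you want the geometry, so begin with the two carbon-sulfur bonds in the ring. The reactant has a C4-S5 distance of 1.85 Å at the reactant end of the path and a C9-S5 distance of 1.85 Å. Move to the saddle point, and the optimised structure has a C4-S5 distance of 2.54 Å at the transition state. The forecast of 2.55 Å for C4-S5 came out 0.01 Å too long, which counts as a hit. Now look across the sulfur atom, where you find a C9-S5 distance of 2.17 Å. The forecast of 2.28 Å for C9-S5 came out 0.11 Å too long, which counts as a hit.

Lengths are one measure; how far have the bonds really come? Bond orders are Wiberg bond orders in the IAO basis and charges are IAO charges, at B3LYP-D3(BJ)/def2-SVP. At the saddle point you read a C4-S5 bond order of 0.19 at the transition state and a C9-S5 bond order of 0.40. C4-S5 stands at 74% of its change in bond order, and C9-S5 stands at 49% of its change in bond order. The two breaking bonds have made 61% of their change in bond order on average, and the two bonds show a synchronicity of 0.80 at the transition state.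

What about the carbon chain? Take the three carbon-carbon bonds that end up double: they carry a C4-C10 bond order of 1.61 at the transition state, a C2-C6 bond order of 1.37 and a C7-C9 bond order of 1.38. The two that end up single carry a C10-C2 bond order of 1.24 and a C6-C7 bond order of 1.42.

What can you say of the sequence along the path? Along the path C4-S5 changes before C9-S5, and the path has a single stage. Where does the saddle point sit on that path? The blind forecast that the transition state would be central does not hold: the saddle point is late.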